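`[CH:5]#[N+:8][NH-:1].C[C:9](c1ncco1)=[O:6]`

The ring in which the bonds change holds five atoms at the saddle point, C5, N8, N1, C9 and O6, and the labels of the reaction as drawn pick them out: `[CH:5]#[N+:8][NH-:1].C[C:9](c1ncco1)=[O:6]>>C[C@:9]1(c2ncco2)[NH:1][N:8]=[CH:5][O:6]1`. As drawn, from left to right, this step is a 1,3-dipolar cycloaddition of a nitrile imine to a carbonyl group.

The nitrile imine `[CH:5]#[N+:8][NH-:1]` is a chain of three heavy atoms. C5 carries one hydrogen and is triply bonded to N8. N8 carries no hydrogen and bears a formal positive charge. N1, singly bonded to N8, carries one hydrogen and bears a formal negative charge.

The ketone `C[C:9](c1ncco1)=[O:6]` has its carbonyl carbon C9 double-bonded to O6. C9 also carries a methyl group and an oxazole ring. That ring has five members, among them one nitrogen and one oxygen, and it is attached to C9 through the ring carbon that stands between these two heteroatoms.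

The product `C[C@:9]1(c2ncco2)[NH:1][N:8]=[CH:5][O:6]1` contains a new five-membered ring, made up of O6, C5, N8, N1 and C9. Two bonds form. C5-O6 is a new bond that joins the carbon end of the nitrile imine to the carbonyl oxygen. N1-C9 is a new bond that joins the nitrogen end of the nitrile imine to the carbonyl carbon. O6-C9 drops to a single bond. C5-N8 is drawn as a triple bond in the reactant and as a double bond in the product. N8-N1 is drawn as a single bond on both sides. No bond is drawn as broken, and the product is drawn without formal charges.

The groups on the reacting atoms are few. C5 and N1 each carry one hydrogen on both sides of the reaction, while N8 and O6 carry none. All the carbon substituents stand on C9, which holds the methyl group and the oxazole ring throughout. In the product C9 has four different neighbours, namely O6, N1, the methyl group and the oxazole ring, and it is drawn with one configuration.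

Energies are electronic, at B3LYP-D3(BJ)/def2-SVP in the gas phase, counted from the complex of the two partners; how far a bond has come means the share made of its change in Wiberg bond order between the path's two ends. This step's barrier is 13.5 kcal/mol and its reaction energy -38.3 kcal/mol. The saddle point in numbers: C5-O6 1.99 Å (bond order 0.30) and N1-C9 2.25 Å (bond order 0.27). 28%: so far, on the mean, the two forming bonds have come at the saddle point; over 54 steps of the class, computed alike, the median is 26%, and the middle eight tenths run from 25% to 29%: this step lies at the upper edge of that span, within a point of its end. These steps split at their median reaction energy, -42.9 kcal/mol: the more downhill half has its saddle points at a median of 26%, the other half at 27%: within a point of each other: in this class the two halves do not part; this step is of the less downhill half. Three classes, computed alike and ordered by their median reaction energies, each with that median and, behind it, the median of how far the bonds have come at its saddle points: this step's class, 54 steps: -42.9 kcal/mol, 26%; a [4+2] cycloaddition of an alpha-oxoketene with a carbonyl compound to a 1,3-dioxin-4-one, 136 steps: -22.6 kcal/mol, 24%; a 1,3-shift of a silyl group from nitrogen to oxygen, 90 steps: +4.7 kcal/mol, 50%. Within 3 points of the median of this step's class: there lie eight of ten or more of its steps, and so much a next step of the class has to allow for. On the same geometries the more reliable ωB97M-V/def2-TZVP gives this step a reaction energy of -47.7 kcal/mol. At ωB97M-V/def2-TZVP the median reaction energy for this step's class would be about -51 kcal/mol in place of -42.9 kcal/mol.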